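Which number is the barrier of this step, when one saddle point seems to carry several?

Start with the ring of six atoms in which the bonds change, as drawn in `CO[C:2]([CH:3]=[CH2:8])=[CH2:4].COC(=O)C[CH:5]=[O:1]>>COC(=O)C[C@@H:5]1[CH2:4][C:2](OC)=[CH:3][CH2:8][O:1]1`. Go round it: C4, C2, C3 and C8 belong to the diene `[CH2:8]=[CH:3][C:2](=[CH2:4])OC`, and C5 and O1 are the carbonyl atoms of `COC(=O)C[CH:5]=[O:1]`. Two new bonds form, C4-C5 and C8-O1. C2-C3 rises to a double bond, while C4-C2, C3-C8 and C5-O1 each drop to a single bond. The transition state is endo. The step drawn here, read from left to right, is a hetero-Diels-Alder reaction of a diene with a heterodienophile.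

How high is the pass, then? From which starting point is it counted? How far does its number move with the method and the medium?

We need a convention for the first number: energies are given in electronic energy at ωB97M-V/def2-TZVP//B3LYP-D3(BJ)/def2-SVP in the gas phase and a barrier is counted from the separated molecules, unless something else is named. On that footing, the calculation gives a 20.5 kcal/mol barrier at ωB97M-V/def2-TZVP//B3LYP-D3(BJ)/def2-SVP in the gas phase, in electronic energy, above the separated molecules.

Now the starting point. Two partners can also meet and form a complex, and that minimum is a zero of its own. From there, the same saddle point carries a 25.1 kcal/mol barrier at ωB97M-V/def2-TZVP//B3LYP-D3(BJ)/def2-SVP in the gas phase, in electronic energy, above the complex of the two partners.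

The distance between the two zeros can also be read on the method that produced the geometries. There, counted from the complex of the two partners the barrier in electronic energy at B3LYP-D3(BJ)/def2-SVP in the gas phase is 6.8 kcal/mol higher than counted from the separated molecules. The depth of the complex is no sharp number here: in a double-zeta basis close partners borrow each other's basis functions, and that lowers both the complex and the transition state by a few kcal/mol against the separated molecules.

Next, hold the structures still and change the method. Level after level on the same structures (the saddle point and the minima on both sides, from B3LYP-D3(BJ)/def2-SVP), the barrier in electronic energy above the separated molecules in the gas phase reads 13.5 kcal/mol at B3LYP-D3(BJ)/def2-SVP, 12.6 kcal/mol at B3LYP-D3(BJ)/6-31G(d), 15.4 kcal/mol at PBE0-D3(BJ)/def2-TZVP, 16.8 kcal/mol at ωB97X-D/def2-SVP and 20.5 kcal/mol at ωB97M-V/def2-TZVP.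

Each of these values can be set against the geometry's own method. To begin, in electronic energy in the gas phase, the change from B3LYP-D3(BJ)/def2-SVP to B3LYP-D3(BJ)/6-31G(d)//B3LYP-D3(BJ)/def2-SVP moves the barrier, counted from the separated molecules, by 0.9 kcal/mol: the two values count as about the same. Next, in electronic energy in the gas phase, the change from B3LYP-D3(BJ)/def2-SVP to PBE0-D3(BJ)/def2-TZVP//B3LYP-D3(BJ)/def2-SVP raises the barrier, counted from the separated molecules, by 1.9 kcal/mol. Then, in electronic energy in the gas phase, the change from B3LYP-D3(BJ)/def2-SVP to ωB97X-D/def2-SVP//B3LYP-D3(BJ)/def2-SVP raises the barrier, counted from the separated molecules, by 3.3 kcal/mol.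

Last comes the surrounding medium, beginning with one continuum. The barrier, counted from the separated molecules, moves by 0.9 kcal/mol on the way from the gas phase into a conductor-like polarizable continuum model of toluene, at B3LYP-D3(BJ)/def2-SVP, in electronic energy: the two values count as about the same.

The other medium appears in two models. In the first, the barrier, counted from the separated molecules, rises by 1.6 kcal/mol on the way from the gas phase into a conductor-like polarizable continuum model of acetonitrile, at B3LYP-D3(BJ)/def2-SVP, in electronic energy. In the second, the barrier, counted from the separated molecules, rises by 1.6 kcal/mol on the way from the gas phase into the SMD (solvation model based on density) continuum model of acetonitrile, at B3LYP-D3(BJ)/def2-SVP, in electronic energy.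

Where does the step lead? It ends in the ring `COC(=O)C[C@@H]1CC(OC)=CCO1`.

The path shows a reaction energy of -17.8 kcal/mol at B3LYP-D3(BJ)/def2-SVP in the gas phase, in electronic energy, between the minima at the two ends of the path.

The calculation finds a reaction energy of -19.3 kcal/mol at ωB97M-V/def2-TZVP//B3LYP-D3(BJ)/def2-SVP in the gas phase, in electronic energy, between the minima at the two ends of the path.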